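I start with the drawing: `O=[C:8]=[C:7](F)F.c1cc([C:6]#[CH:4])co1>>O=[C:8]1[C:7](F)(F)[CH:4]=[C:6]1c1ccoc1`. In the ketene, C7 carries two fluorines and is double-bonded to C8, which also carries the oxygen. In the alkyne, C6 carries the furan ring, C4 carries one hydrogen, and a triple bond joins the two. Now I commit to the bonds. Two new bonds must form: C7-C4 and C8-C6. Then C7-C8 drops to a single bond, and C6-C4 drops to a double bond. The product has a four-membered ring. That ring carries the two fluorines, the ketone oxygen and the furan ring.

The step drawn here, read from left to right, is a [2+2] cycloaddition of a ketene with an alkyne to a cyclobutenone.

The saddle point and the minima on both sides were optimised at B3LYP-D3(BJ)/def2-SVP, in gas phase. Every other level is a single point on those structures. So I have three questions. How high is the barrier at the level of the geometry? What do the other two levels give for this same saddle point? And how large is each shift, and in which direction?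

Here the level is B3LYP-D3(BJ)/def2-SVP in the gas phase, energies are told in electronic energy and a barrier is measured from the separated molecules, save where something else is named. I begin at home: the calculation gives a 4.8 kcal/mol barrier in electronic energy above the separated molecules at B3LYP-D3(BJ)/def2-SVP in the gas phase. I take the single points in turn. The first one yields a 10.2 kcal/mol barrier in electronic energy above the separated molecules at B3LYP/def2-SVP//B3LYP-D3(BJ)/def2-SVP in the gas phase. The second one, with its own functional and basis set, yields a 9.0 kcal/mol barrier in electronic energy above the separated molecules at M06-2X/def2-TZVP//B3LYP-D3(BJ)/def2-SVP in the gas phase.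

Now I leave the saddle point and look at the two ends of the step. For the ketene and alkyne against the cyclobutenone, I note a reaction energy of -75.6 kcal/mol in electronic energy between the separate, relaxed molecules of the two sides at B3LYP-D3(BJ)/def2-SVP in the gas phase. The first single point brings a reaction energy of -71.0 kcal/mol in electronic energy between the separate, relaxed molecules of the two sides at B3LYP/def2-SVP//B3LYP-D3(BJ)/def2-SVP in the gas phase. The second brings a reaction energy of -71.7 kcal/mol in electronic energy between the separate, relaxed molecules of the two sides at M06-2X/def2-TZVP//B3LYP-D3(BJ)/def2-SVP in the gas phase.

Back to the barrier, and I keep the same order of levels. I set each single point against the level of the geometry, one at a time. In electronic energy in the gas phase, the change from B3LYP-D3(BJ)/def2-SVP to B3LYP/def2-SVP//B3LYP-D3(BJ)/def2-SVP raises the barrier, counted from the separated molecules, by 5.4 kcal/mol. I do the same for the remaining level: in electronic energy in the gas phase, the change from B3LYP-D3(BJ)/def2-SVP to M06-2X/def2-TZVP//B3LYP-D3(BJ)/def2-SVP raises the barrier, counted from the separated molecules, by 4.2 kcal/mol.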